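How far along its path does the saddle point of this step lie, and where does that stand among the other steps of its class?

Let's start at the reactant end of the path, where no bond has started to change yet, with the reaction as drawn: `C/[N+:2]([CH2-:5])=[CH:7]/C#N.C/[CH:9]=[CH:4]/[N+](=O)[O-]>>C[N:2]1[CH2:5][C@@H:9](C)[C@H:4]([N+](=O)[O-])[C@H:7]1C#N`. The step drawn here, read from left to right, is a 1,3-dipolar cycloaddition of an azomethine ylide to an alkene.

Take the two molecules on the left one at a time. The azomethine ylide is `[CH2-:5]/[N+:2](C)=[CH:7]\C#N`. C5 is a methylene end with a formal negative charge, and it is bonded to N2. N2 carries the formal positive charge and a methyl group, and it is double-bonded to C7. C7 bears one hydrogen and a cyano group. So the chain of the ylide runs C5, N2, C7, with a carbon at each end. The alkene is `C/[CH:9]=[CH:4]/[N+](=O)[O-]`. Its double bond joins C9 and C4. C9 bears a methyl group and one hydrogen, and C4 bears a nitro group and one hydrogen.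

Now follow the labels across to the right-hand side. Two bonds form. C7-C4 is a new bond, and it joins the carbon with the cyano group to the carbon with the nitro group. C5-C9 is a new bond, and it joins the methylene end to the carbon with the methyl group. C4-C9 drops to a single bond, and so does N2-C7. Every pair of atoms joined on the left stays joined on the right, so nothing leaves the molecule.

The product is `C[C@@H:9]1[CH2:5][N:2](C)[C@H:7](C#N)[C@H:4]1[N+](=O)[O-]`. Its ring has five atoms, one nitrogen and four carbons, and going round it you meet N2, C5, C9, C4 and C7. The formal charges on N2 and C5 are gone. Each substituent stays where it was: the methyl group on N2, the methyl group on C9, the nitro group on C4 and the cyano group on C7. C5 bears two hydrogens. The nitro group and the cyano group now sit on neighbouring ring atoms, and so do the nitro group and the methyl group on C9. As drawn, C9, C4 and C7 each have a defined configuration.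

The path runs from the saddle point, which has the endo shape, down to these two ends.

A bond's progress is the share made of its change in Wiberg bond order from end to end of the path; the energies, electronic, in the gas phase, at B3LYP-D3(BJ)/def2-SVP, count from the complex of the two partners. The barrier comes to 5.4 kcal/mol, the reaction energy to -38.6 kcal/mol. The saddle point in numbers: C7-C4 2.62 Å (bond order 0.16) and C5-C9 2.23 Å (bond order 0.35). 26%: so far, on the mean, the two forming bonds have come at the saddle point; over 258 steps of the class, computed alike, the median is 27%, and the middle eight tenths run from 20% to 30%: this step lies inside that span. Of these steps the half with a reaction energy of -43.0 kcal/mol or under has its saddle points at a median of 26%, the other half at 27%: within a point of each other: in this class the two halves do not part; this step is of the less downhill half. Beside two other classes computed alike, from the most downhill on, each with its median reaction energy and the median of how far the bonds have come at its saddle points: this step's own class, 258 steps: -43.0 kcal/mol, 27%; 174 steps of the kind a 6 pi electrocyclic ring closure: -22.7 kcal/mol, 40%; 34 steps of the kind a [2+2] cycloreversion of a beta-lactam to an alkene and an isocyanate: +13.8 kcal/mol, 66%. In this step's class the bonds have come within 7 points of the class's median in eight of ten or more of the steps: so much to allow for on a next step of the class. For steps of this kind the more reliable ωB97M-V/def2-TZVP puts the reaction energy about 9 kcal/mol lower than B3LYP-D3(BJ)/def2-SVP does, which would make it about -48 kcal/mol for this step. At ωB97M-V/def2-TZVP the median reaction energy for this step's class would be about -52 kcal/mol in place of -43.0 kcal/mol.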